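What could the forecaster see? The drawn structures, the bonds that change, and the question. No calculated number at all. I start from the same place.

I name the two molecules: partner A is `[H]/[N:1]=[C:7]1/C(=C)C[N:8]1N`, which bears N1, H1, C7 and N8, and partner B is `[CH2:4]=[CH2:2]`, which bears C2 and C4. In the drawn structure C7 and N8 are neighbours in a four-membered ring. C7 carries the imine nitrogen N1, and N1 carries H1. N8 carries an amino group. I go through the bonds. C2-N8 forms. C4-H1 forms. N1-H1 breaks. N8-C7 breaks, so the small ring opens. The product is an open chain with a cyano group at C7 and an ethyl group on N8. At the transition state the reacting atoms H1, N1, C7, N8, C2 and C4 form a ring of six.

Now the forecast. The forecaster reasoned that all the changes would happen in one cyclic group transfer. It expected the opening of the small ring and the new cyano group to push the reaction toward the product. The forecaster thought that the plain alkene would offer nothing to ease the new bond to N8. It reasoned that the N-H bond to be given up would be costly to break. The forecaster argued that the amino group should make N8 a fair nucleophile toward C2. It weighed these against each other, and a barrier was guessed from that balance. For the geometry, the forecaster pictured the new bond to N8 as still long. The old ring bond was expected to be stretched past its usual length but to stay under the new one. The forecaster assumed that both changes would stand near their midpoint, and the saddle point should then lie midway along the path.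

I turn to the calculation, geometry first. I take the new bond to nitrogen. The optimised saddle point has a C2-N8 distance of 1.71 Å at the transition state, against a C2-N8 distance of 1.46 Å at the product end of the path. The blind forecast of 2.05 Å for C2-N8 at the transition state was 0.34 Å too long. Next the ring bond. It starts with an N8-C7 distance of 1.40 Å at the reactant end of the path and shows an N8-C7 distance of 1.56 Å at the transition state. On this bond, the forecast of 1.95 Å for N8-C7 was 0.39 Å too long.

How far have the bonds come? One convention before I go on: charges are IAO charges and bond orders are Wiberg bond orders in the IAO basis. I check the nitrogen bond again: C2-N8 has made 67% of its change in bond order at the transition state. The ring bond next: N8-C7 has made 29% of its change in bond order. Against the guess that both changes would stand near their midpoint, C2-N8 has come further and N8-C7 less far. Over all four, the four forming and breaking bonds have made 42% of their change in bond order on average. As for where the saddle point lies, the blind forecast that the transition state would be central holds: the saddle point is central.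

What moves in the imaginary mode? I find a single imaginary frequency of 1173i cm-1, and C4-H1 makes up 60% of the stretching of the four forming and breaking bonds in the imaginary mode. I also note that N1-H1 makes up 37% of the stretching of the four forming and breaking bonds in the imaginary mode.

The energy remains. I fix the convention: barriers are counted from the complex of the two partners; unless something else is named they are given in electronic energy, in the gas phase, at B3LYP-D3(BJ)/def2-SVP. The climb comes out as a barrier in electronic energy above the complex of the two partners at B3LYP-D3(BJ)/def2-SVP in the gas phase that comes to 50.1 kcal/mol. The blind forecast of 37.0 kcal/mol for the barrier in electronic energy above the complex of the two partners at B3LYP-D3(BJ)/def2-SVP in the gas phase was 13.1 kcal/mol too low.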